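The bonds to be made and broken carry their atom labels in the reaction as drawn: `CS[c:6]1o[cH:1][cH:4][cH:8]1.C1CC1[CH:2]=[O:9]>>CS[C@:6]12O[C@H:1]([CH:4]=[CH:8]1)[C@H:2](C1CC1)[O:9]2`. As drawn, from left to right, this step is a hetero-Diels-Alder reaction of a diene with a heterodienophile. The diene is `CS[c:6]1[cH:8][cH:4][cH:1]o1`, a furan with a methylthio group on C6, and the heterodienophile is `[O:9]=[CH:2]C1CC1`, cyclopropanecarbaldehyde. Two bonds form. C1-C2 joins the furan carbon C1 to the carbonyl carbon C2, and C6-O9 joins the furan carbon C6 to the carbonyl oxygen O9. No bond breaks, but four bonds change their order. Within the furan ring, C1-C4 drops to a single bond, C8-C6 drops to a single bond, and C4-C8 rises to a double bond. In the aldehyde, C2-O9 drops to a single bond. C1 and C6 are the two ring carbons attached to the furan oxygen, and C4 and C8 lie between them. C1 carries a hydrogen, whereas C6 carries the methylthio group through its sulfur and has no hydrogen. C2 carries a hydrogen and the cyclopropyl group, whose ring bonds stand outside the list of bonds that change. At the saddle point the reacting atoms form a ring of six atoms, and the transition state is endo. The product, `CS[C@@:6]12[CH:8]=[CH:4][C@@H:1](O1)[C@H:2](C1CC1)[O:9]2`, is bicyclic: the new C2 and O9 link spans C1 and C6, and the former furan oxygen spans the same two carbons. C6 now bears O9, the ring oxygen and the sulfur, and C1 now bears C2. Counted from the separated molecules: electronic energies, gas phase, geometries from B3LYP-D3(BJ)/def2-SVP throughout. Between B3LYP/def2-SVP and B3LYP-D3(BJ)/def2-SVP this step's barrier moves by -7.5 kcal/mol: from 29.9 kcal/mol to 22.4 kcal/mol. Of its class 638 steps are computed alike: for them that move has a median of -7.2 kcal/mol, and eight of ten lie between -8.9 kcal/mol and -6.0 kcal/mol: this step lies inside that span. For a next step of this class computed alike: add the class's median to the barrier at B3LYP/def2-SVP and allow for 1.7 kcal/mol: so near the sum came to the barrier at B3LYP-D3(BJ)/def2-SVP in eight of ten or more of these steps. Held against this step: the sum, 22.7 kcal/mol, lies 0.3 kcal/mol from the barrier at B3LYP-D3(BJ)/def2-SVP, 22.4 kcal/mol: inside the allowance.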